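`C/[N:4]=[C:7](\c1ccncc1)[N-:1][N+:2]#[C:5]c1ccccc1`

A methyl group sits on N4 and a phenyl ring on C5 in the reaction `C/[N:4]=[C:7](\c1ccncc1)[N-:1][N+:2]#[C:5]c1ccccc1>>C[n:4]1[c:7](-c2ccncc2)[n:1][n:2][c:5]1-c1ccccc1`. C7 stands between N4 and N1 and bears a pyridyl ring, joined through the carbon para to the pyridine nitrogen.

The step drawn here, read from left to right, is a ring closure of an N-imidoyl nitrile imine to a 4H-1,2,4-triazole.

Where do the formal charges lie in the reactant? N1 carries the negative charge and its neighbour N2 the positive one. N2 is joined to C5 by a triple bond. N1 is joined by a single bond to C7, which holds N4 by a double bond. The open chain runs N4, C7, N1, N2, C5, with the methyl-bearing nitrogen at one end and the phenyl-bearing carbon at the other.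

Which bond is new? C5-N4 forms and joins the two ends of that chain.

Which bonds of the chain change their drawn order? C7-N4 drops to a single bond, N1-C7 rises to a double bond, and the triple bond C5-N2 drops to a double bond.

What does the product hold that the reactant lacks? It has a five-membered ring, and N1 and N2 carry no formal charge. N4 now bears C5 and C7 as well as its methyl group, and C5 now holds N2, N4 and its phenyl ring.

Barriers from the reactant at its lowest located minimum, in electronic energy, in the gas phase, on geometries optimised at B3LYP-D3(BJ)/def2-SVP. This step's barrier is 4.5 kcal/mol at B3LYP-D3(BJ)/def2-SVP and 4.0 kcal/mol at ωB97M-V/def2-TZVP: it moves by -0.5 kcal/mol. The moves of 65 steps computed alike in its class have the median -1.1 kcal/mol; eight of ten are found in the span from -1.8 kcal/mol to -0.8 kcal/mol: this step lies over the upper end of that span. A next step of this class computed alike: its barrier at B3LYP-D3(BJ)/def2-SVP plus the class's median, give or take 0.7 kcal/mol, is what to expect at ωB97M-V/def2-TZVP: it held in eight of ten or more of these steps. Left as they are, this step's two barriers are 0.5 kcal/mol apart; the class's median added gives a sum of 3.4 kcal/mol, 0.6 kcal/mol away: within the allowance; on this step the median added makes the miss larger, not smaller; the allowance is the greater distance from the median to an end of the span, so a step past the end nearer the median may still lie within it. None of the 65 steps counted is this step.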